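`COC(=O)[C:8]1=[CH:1][CH:5]=[CH:2]C1.COC(=O)C[CH:7]=[O:4]`

An ester group sits directly on C8 of the five-membered ring, and the aldehyde carbon C7 carries a methylene group that bears a second ester group, in the reaction `COC(=O)[C:8]1=[CH:1][CH:5]=[CH:2]C1.COC(=O)C[CH:7]=[O:4]>>COC(=O)C[C@H:7]1[C@@:8]2(C(=O)OC)C[C@H:2]([CH:5]=[CH:1]2)[O:4]1`. C2, the other ring carbon that must take up a new bond, carries hydrogen and no ester group, and O4 is the carbonyl oxygen of the aldehyde. Two bonds form, C8-C7 and C2-O4. C7-O4 drops to a single bond, C8-C1 and C5-C2 drop to single bonds, and C1-C5 rises to a double bond.

As drawn, from left to right, this step is a hetero-Diels-Alder reaction of a diene with a heterodienophile.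

The forecaster reasoned that the ester group on C8 made the diene electron-poor at a carbon that had to donate. It reasoned that the aldehyde was an electron-poor partner too. Two electron-poor partners with no acid catalyst should meet at a barrier above that of a cyclopentadiene adding to an alkene. The forecaster reasoned that trading a carbon-oxygen pi bond and a carbon-carbon pi bond for two new sigma bonds should be favourable. It thought the gain would be smaller than in an all-carbon case, with a strong carbonyl pi bond to give up.

To put numbers on the step, energies are given in electronic energy at ωB97M-V/def2-TZVP//B3LYP-D3(BJ)/def2-SVP in the gas phase and a barrier is counted from the separated molecules, unless something else is named. This step's numbers are for its exo transition state. The calculation finds a barrier of 18.5 kcal/mol in electronic energy above the separated molecules at ωB97M-V/def2-TZVP//B3LYP-D3(BJ)/def2-SVP in the gas phase. The blind forecast of 27.0 kcal/mol for the barrier in electronic energy above the separated molecules at ωB97M-V/def2-TZVP//B3LYP-D3(BJ)/def2-SVP in the gas phase proved 8.5 kcal/mol too high.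

The reactant end of the path offers a second zero, with a barrier of 26.2 kcal/mol in electronic energy above the complex of the two partners at ωB97M-V/def2-TZVP//B3LYP-D3(BJ)/def2-SVP in the gas phase. Counted from the complex of the two partners the barrier in electronic energy at B3LYP-D3(BJ)/def2-SVP in the gas phase is 11.6 kcal/mol higher than counted from the separated molecules. The depth of the complex is no sharp number here: in a double-zeta basis close partners borrow each other's basis functions, and that lowers both the complex and the transition state by a few kcal/mol against the separated molecules.

The choice of method comes next, on one fixed set of structures. On the geometries optimised at B3LYP-D3(BJ)/def2-SVP, the saddle point's and those of the minima on both sides, the barrier in electronic energy above the separated molecules in the gas phase comes to 13.8 kcal/mol at B3LYP-D3(BJ)/def2-SVP, 17.2 kcal/mol at M06-2X/6-311+G(d,p), 11.5 kcal/mol at PBE0-D3(BJ)/def2-SVP, 16.7 kcal/mol at PBE0-D3(BJ)/def2-TZVP and 18.5 kcal/mol at ωB97M-V/def2-TZVP. Level by level, in electronic energy in the gas phase, the change from B3LYP-D3(BJ)/def2-SVP to M06-2X/6-311+G(d,p)//B3LYP-D3(BJ)/def2-SVP raises the barrier, counted from the separated molecules, by 3.4 kcal/mol. Next, in electronic energy in the gas phase, the change from B3LYP-D3(BJ)/def2-SVP to PBE0-D3(BJ)/def2-SVP//B3LYP-D3(BJ)/def2-SVP lowers the barrier, counted from the separated molecules, by 2.3 kcal/mol. Then in electronic energy in the gas phase, the change from B3LYP-D3(BJ)/def2-SVP to PBE0-D3(BJ)/def2-TZVP//B3LYP-D3(BJ)/def2-SVP raises the barrier, counted from the separated molecules, by 2.9 kcal/mol.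

The continuum media come at the end of this survey. For toluene, going from the gas phase to a conductor-like polarizable continuum model of toluene at B3LYP-D3(BJ)/def2-SVP, in electronic energy, raises the barrier, counted from the separated molecules, by 1.8 kcal/mol, and going from the gas phase to the SMD (solvation model based on density) continuum model of toluene at B3LYP-D3(BJ)/def2-SVP, in electronic energy, raises the barrier, counted from the separated molecules, by 3.0 kcal/mol. For acetonitrile, going from the gas phase to a conductor-like polarizable continuum model of acetonitrile at B3LYP-D3(BJ)/def2-SVP, in electronic energy, raises the barrier, counted from the separated molecules, by 3.2 kcal/mol, and going from the gas phase to the SMD (solvation model based on density) continuum model of acetonitrile at B3LYP-D3(BJ)/def2-SVP, in electronic energy, raises the barrier, counted from the separated molecules, by 3.8 kcal/mol.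

The path closes with a -3.9 kcal/mol reaction energy in electronic energy between the minima at the two ends of the path at ωB97M-V/def2-TZVP//B3LYP-D3(BJ)/def2-SVP in the gas phase. The same path carries a 2.1 kcal/mol reaction energy in electronic energy between the minima at the two ends of the path at B3LYP-D3(BJ)/def2-SVP in the gas phase. The two sides give a -12.6 kcal/mol reaction energy in electronic energy between the separate, relaxed molecules of the two sides at ωB97M-V/def2-TZVP//B3LYP-D3(BJ)/def2-SVP in the gas phase. The blind forecast of -12.0 kcal/mol for the reaction energy in electronic energy between the separate, relaxed molecules of the two sides at ωB97M-V/def2-TZVP//B3LYP-D3(BJ)/def2-SVP in the gas phase proved 0.6 kcal/mol too high, which counts as a hit.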